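Take the drawn reaction, `CC[C:4](=[O:5])/[C:8](C(=O)OC)=[C:3](/C)[O:6][C:7](C)=O>>CC/[C:4]([O:5][C:7](C)=O)=[C:8](\C(=O)OC)[C:3](C)=[O:6]`, and start with the groups on the reacting atoms. On the left, C7 is the carbonyl carbon of an acetyl group, and that group is held to O6. O6 sits on C3, which also carries a methyl group and is double-bonded to C8. C8 carries a methyl ester group and C4. C4 bears an ethyl group and is double-bonded to O5.

What must change to reach the right-hand side? O5-C7 forms and O6-C7 breaks. C3-O6 rises to a double bond, and C4-C8 rises to a double bond. C8-C3 drops to a single bond, and O5-C4 drops to a single bond.

As drawn, from left to right, this step is a 1,5-shift of an acyl group between the two oxygens of an enol ester of a 1,3-dicarbonyl compound.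

That leaves you with open questions. How high is the saddle point between these two structures? Is "the barrier" one number, or does it depend on the kind of energy you quote? And where does the step end, measured from its start?

Unless something else is named, an energy here is an electronic energy at ωB97M-V/def2-TZVP on geometries from B3LYP-D3(BJ)/def2-SVP in the gas phase, and a barrier is counted from the reactant at its lowest located minimum. For this acyl shift, the calculation finds a barrier of 12.7 kcal/mol in electronic energy above the reactant at its lowest located minimum at ωB97M-V/def2-TZVP//B3LYP-D3(BJ)/def2-SVP in the gas phase.

Now go through the kinds of energy in turn. What happens once you count zero-point energy? You arrive at a barrier of 12.6 kcal/mol in electronic energy with zero-point energy above the reactant at its lowest located minimum at ωB97M-V/def2-TZVP//B3LYP-D3(BJ)/def2-SVP in the gas phase. Going from electronic energy to electronic energy with zero-point energy at B3LYP-D3(BJ)/def2-SVP in the gas phase moves the barrier, counted from the reactant at its lowest located minimum, by 0.1 kcal/mol, which counts as about the same.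

The enthalpy of activation is the difference in enthalpy between the saddle point and the reactant, the heat taken up per mole on reaching the saddle point at constant pressure. This step has a barrier of 11.7 kcal/mol in enthalpy above the reactant at its lowest located minimum at ωB97M-V/def2-TZVP//B3LYP-D3(BJ)/def2-SVP in the gas phase. Going from electronic energy to enthalpy at B3LYP-D3(BJ)/def2-SVP in the gas phase moves the barrier, counted from the reactant at its lowest located minimum, by 1.0 kcal/mol, which counts as about the same.

And free energy? The acyl shift comes out with a barrier of 15.7 kcal/mol in free energy (harmonic, 1 atm) above the reactant at its lowest located minimum at ωB97M-V/def2-TZVP//B3LYP-D3(BJ)/def2-SVP in the gas phase. Going from electronic energy to free energy (harmonic, 1 atm) at B3LYP-D3(BJ)/def2-SVP in the gas phase raises the barrier, counted from the reactant at its lowest located minimum, by 3.0 kcal/mol.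

Does the treatment of the low modes matter? With Grimme's treatment you get a barrier of 14.3 kcal/mol in free energy (low modes after Grimme, 1 atm) above the reactant at its lowest located minimum at ωB97M-V/def2-TZVP//B3LYP-D3(BJ)/def2-SVP in the gas phase. Going from electronic energy to free energy (low modes after Grimme, 1 atm) at B3LYP-D3(BJ)/def2-SVP in the gas phase raises the barrier, counted from the reactant at its lowest located minimum, by 1.6 kcal/mol.

What about the standard state? Change it, and the harmonic treatment gives a barrier of 15.7 kcal/mol in free energy (harmonic, 1 M) above the reactant at its lowest located minimum at ωB97M-V/def2-TZVP//B3LYP-D3(BJ)/def2-SVP in the gas phase. Grimme's treatment then gives a barrier of 14.3 kcal/mol in free energy (low modes after Grimme, 1 M) above the reactant at its lowest located minimum at ωB97M-V/def2-TZVP//B3LYP-D3(BJ)/def2-SVP in the gas phase.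

So where does the step lead? The step shows a reaction energy of -0.1 kcal/mol in electronic energy between the minima at the two ends of the path at B3LYP-D3(BJ)/def2-SVP in the gas phase. It also shows a reaction energy of 0.5 kcal/mol in electronic energy between the minima at the two ends of the path at ωB97M-V/def2-TZVP//B3LYP-D3(BJ)/def2-SVP in the gas phase.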